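A: Begin with what the forecaster could see. It had the two drawn structures, the list of bonds that change, the method and the medium. It had no energy, no length and no bond order from the calculation.

B: What do the structures show?

A: The reactant is `[H]/[N:7]=[C:1]1\OC[C@@H:5]1[OH:4]`, a four-membered ring that holds one oxygen. C1 carries the exocyclic imine nitrogen N7, and the neighbouring ring carbon C5 carries the hydroxyl group, O4 with H4. In the product `[NH2:7][C:1]1=[O+]C[C@@H:5]1[O-:4]` the hydrogen sits on nitrogen. O4-H4 breaks and N7-H4 forms. As drawn, the ring oxygen takes a positive formal charge and O4 a negative one.

B: And the reacting atoms?

A: H4, O4, C5, C1 and N7 close a ring of five atoms at the transition state. The carbon skeleton stays as it is.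

B: How did the forecaster go from there to a barrier?

A: The forecaster reasoned that the product has separated opposite charges with nothing outside the molecule to steady them. It expected such a tautomer to lie high above the neutral imine alcohol. The barrier should then be that energy difference plus an extra cost for the bent proton bridge and the charge separation already present at the saddle point.

B: And the look of the saddle point?

A: The forecaster argued that a proton transfer of this kind should have a transition state close to the product. It expected the hydrogen to stand nearer to N7 than to O4. The new bond to nitrogen should be only a little beyond its normal length, and the old bond to oxygen should be stretched beyond its bonded value.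

B: Then the geometry. Where does the hydrogen start, and where does it end?

A: The calculation gives O4-H4 measuring 0.97 Å at the reactant end of the path, and at the other side N7-H4 measuring 1.02 Å at the product end of the path. For the saddle point between them it gives lengths of 1.14 Å for N7-H4 and 1.61 Å for O4-H4 at the transition state.

B: Lengths are one gauge. How far have the bonds themselves changed?

A: A convention comes before that: by bond order is meant the Wiberg bond order in the IAO basis, by charge the IAO charge, at B3LYP-D3(BJ)/def2-SVP. The calculation then gives an N7-H4 bond order of 0.63 at the transition state and an O4-H4 bond order of 0.23. In terms of progress, N7-H4 has made 72% of its change in bond order, and O4-H4 has made 73% of its change in bond order.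

B: Does one of the two bonds run on its own schedule?

A: According to the calculation, along the path O4-H4 and N7-H4 change together, and the path has a single stage. It also gives a synchronicity of 0.99 at the transition state.

B: What happens to the bonds beside the bridge?

A: The calculation finds an O4-C5 bond order of 1.25 at the transition state and a C1-N7 bond order of 1.57.

B: The drawn product puts a negative charge on O4. How much of it is there at the saddle point?

A: The calculation puts -0.52 e on O4 at the reactant end of the path, and then -0.66 e on O4 at the transition state. For the hydrogen in flight it gives 0.29 e on H4.

B: Now the energies. On what footing?

A: For everything that comes now, the level is ωB97M-V/def2-TZVP//B3LYP-D3(BJ)/def2-SVP in the gas phase and the energies are given in electronic energy, unless something else is named; a barrier is counted from the minimum at the reactant end of the path. The calculation gives a reaction energy of 34.7 kcal/mol in electronic energy between the minima at the two ends of the path at ωB97M-V/def2-TZVP//B3LYP-D3(BJ)/def2-SVP in the gas phase.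

B: And the height of the saddle point?

A: The calculation gives a barrier of 41.8 kcal/mol in electronic energy above the minimum at the reactant end of the path at ωB97M-V/def2-TZVP//B3LYP-D3(BJ)/def2-SVP in the gas phase.

B: Then take the guesses one at a time. The barrier?

A: On the height, the blind forecast of 38.0 kcal/mol for the barrier in electronic energy above the minimum at the reactant end of the path at ωB97M-V/def2-TZVP//B3LYP-D3(BJ)/def2-SVP in the gas phase came out 3.8 kcal/mol too low.

B: The place of the saddle point along the path?

A: There, the blind forecast that the transition state would be late holds: the transition state is late.

B: The new bond to nitrogen?

A: For that length, the blind forecast of 1.12 Å for N7-H4 at the transition state came out 0.02 Å too short, which counts as a hit.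

B: And the old bond to oxygen?

A: For that one, the forecast of 1.38 Å for O4-H4 came out 0.23 Å too short.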